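Which bonds have to be made and broken in `C/[N:6]=[N+:2](\C)[N-:5]C.[CH:1]#[CH:4]>>C[N:6]1[N:2](C)[N:5](C)[CH:4]=[CH:1]1`? As drawn, from left to right, this step is a 1,3-dipolar cycloaddition of an azimine to an alkyne.

Two bonds have to be made: N6-C1 and N5-C4. Nothing has to be broken outright, as every link between atoms in the two molecules stays in place and two multiple bonds each give up one bond. N6-N2, the double bond of the azimine, drops to a single bond. C1-C4, the triple bond of the alkyne, drops to a double bond. N2-N5 is drawn as a single bond on both sides of the arrow.

The azimine is an open chain of three nitrogen atoms, N6, N2 and N5, with one methyl group on each. N2, the middle atom of the chain, carries the formal positive charge and N5, at one end, the formal negative charge. N6, at the other end, carries no formal charge. The two charges cancel, so the azimine is neutral overall. The alkyne is the plain parent: C1 and C4 each bear one hydrogen atom and no other group. N6 is joined to C1 and N5 to C4, so the two ends of the nitrogen chain are tied to the two carbon atoms of the alkyne.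

The product holds every atom of the two reactants and has a five-membered ring of N6, N2, N5, C4 and C1, with three nitrogen atoms in a row and two carbon atoms. All three nitrogen atoms now bear their methyl group and two single bonds within the ring, and the drawing carries formal charges on none of them. C1 and C4 each bear their hydrogen atom and are linked by the ring's one double bond.

Geometries from B3LYP-D3(BJ)/def2-SVP; on them electronic energies in the gas phase, barriers from the separated molecules. At M06-2X/def2-TZVP this step's barrier is 18.8 kcal/mol, at ωB97M-V/def2-TZVP 18.8 kcal/mol: a move by 0.0 kcal/mol. That move has a median of -0.9 kcal/mol in its class (255 steps computed alike) and runs from -1.7 kcal/mol to -0.2 kcal/mol in eight of ten: this step lies over the upper end of that span. Add the class's median to a barrier at M06-2X/def2-TZVP: in eight of ten or more of these steps the sum lay within 0.8 kcal/mol of the barrier at ωB97M-V/def2-TZVP; on a next step of the class allow for as much. Tried on this step: 17.9 kcal/mol expected, 18.8 kcal/mol found at ωB97M-V/def2-TZVP: off by 0.9 kcal/mol, outside the allowance.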